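Look at what sits on the reacting atoms in `C/[C:5](N)=[N:3]\[C:7](=O)[NH:9]N>>C[C@:5](N)([N:3]=[C:7]=O)[NH:9]N`: C5 carries a methyl group and an amino group, and C7 carries a carbonyl oxygen. What changes in this step is this: a carbon-nitrogen bond forms, a carbon-nitrogen bond breaks, a carbon-nitrogen single bond becomes a double bond and a carbon-nitrogen double bond becomes a single bond; the class of this step holds steps that start from one molecule, taken from a public data set and computed anew, that share one pattern of such changes with it. The sorting looks at the changing bonds and at which of them share an atom, at nothing beyond in the molecule; the members hold up to 10 non-hydrogen atoms. The reactant is a single open-chain molecule. C5 is double-bonded to N3, and N3 bears no hydrogen and links C5 to C7. C7 is the carbonyl carbon, bonded to both N3 and N9. N9 bears one hydrogen and an amino group, and these two nitrogens make up a hydrazine unit on the carbonyl carbon. In this step the N9-C7 bond breaks and a new N9-C5 bond forms. C5-N3 drops to a single bond, and C7-N3 rises to a double bond. At the saddle point N9, C5, N3 and C7 form a ring of four atoms. The product `C[C@:5](N)([N:3]=[C:7]=O)[NH:9]N` has two new features: an isocyanate group on C5, with C7 bearing N3 and its oxygen and nothing else, and the hydrazine unit attached to C5 through N9. C5 now bears four single bonds and is drawn as a stereocentre with one defined configuration. One level throughout, B3LYP-D3(BJ)/def2-SVP, gas phase, geometries and harmonic frequencies included; in this class one molecule passes through the saddle point; each barrier is taken from the minimum at the reactant end of the path. Zero-point energy is what a molecule's vibrations keep at absolute zero; a barrier takes in its change from starting point to saddle point. For this step the calculation gives 41.4 kcal/mol in electronic energy and 40.6 kcal/mol with zero-point energy: its correction is -0.8 kcal/mol. -1.6 kcal/mol is the median correction over 99 of the class's steps, and -2.5 kcal/mol to -0.8 kcal/mol holds four in five of them; the step told here lies at the upper end of that range. The rule to carry over: electronic barrier less 1.6 kcal/mol gives the barrier with zero-point energy, within 0.9 kcal/mol for at least four in five counted steps. The rule's answer for this step is 39.8 kcal/mol, the calculated barrier 40.6 kcal/mol; they part by 0.8 kcal/mol: inside the margin.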